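`c1cc([C:1]#[C:8][CH2:5][B:9]2OCCO2)ccn1.[CH2:7]=[O:4]`

The ring to keep in view is made by six reacting atoms, C1, C8, C5, B9, O4 and C7, in the step drawn as `c1cc([C:1]#[C:8][CH2:5][B:9]2OCCO2)ccn1.[CH2:7]=[O:4]>>c1cc([C:1](=[C:8]=[CH2:5])[CH2:7][O:4][B:9]2OCCO2)ccn1`. As drawn, from left to right, this step is a propargylboration of an aldehyde, in which the far end of the triple bond takes the carbonyl carbon over a ring of six.

Left side, two molecules. One is `[C:8](#[C:1]c1ccncc1)[CH2:5][B:9]1OCCO1`. In it, C1 and C8 are the two carbons of the triple bond, and C1 is attached to a pyridine ring at the position opposite the ring nitrogen. C8 carries the methylene carbon C5, and C5 is bonded to the boron atom B9. B9 belongs to a five-membered ring with two oxygens and an ethylene bridge. The other molecule is formaldehyde, `[CH2:7]=[O:4]`, with C7 as its carbonyl carbon and O4 as its carbonyl oxygen.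

Right side, one molecule: `[CH2:5]=[C:8]=[C:1]([CH2:7][O:4][B:9]1OCCO1)c1ccncc1`. New here are C1-C7, a carbon-carbon bond, and B9-O4, a boron-oxygen bond. C5-B9 breaks, and C5 ends up as a terminal methylene with no boron on it. O4-C7 drops to a single bond and C8-C5 rises to a double bond, while C1-C8, triple on the left, is drawn double on the right. C1, C8 and C5 now make an allene with C8 in the middle. At its substituted end, C1 carries the pyridine ring and the new methylene C7, and O4 links C7 to B9.

In this class two molecules become one; for both reaction energies the reactant side's energy is taken off the product side's: a difference between the separate, relaxed molecules of the two sides; the geometries, the harmonic frequencies and the energies all come from one level, B3LYP-D3(BJ)/def2-SVP in the gas phase. This step's reaction energy: -48.8 kcal/mol in electronic energy, -44.5 kcal/mol with zero-point energy; the correction is +4.3 kcal/mol. Every vibration keeps some energy even at absolute zero, its zero-point energy, and the correction is the change of that energy; one molecule made from two has more vibrations than the two had together. For the 30,156 computed steps of whatever class in which two molecules become one, the largest with 28 non-hydrogen atoms, the corrections have +4.5 kcal/mol as their median, and four in five of them lie from +3.4 kcal/mol to +5.6 kcal/mol; where no class is known, the rule by the count of molecules serves: add 4.5 kcal/mol to the electronic reaction energy and keep a margin of 1.1 kcal/mol. That margin comes from the classes counted, most of them cycloadditions, and holds less often outside them. Narrowed to this class (48 counted steps) the median correction is +3.8 kcal/mol and four in five fall between +3.1 kcal/mol and +4.3 kcal/mol; this step lies at the upper end of that range. For a further step of the class: add 3.8 kcal/mol to its electronic reaction energy to obtain the one with zero-point energy; margin 0.7 kcal/mol (how far that range reaches from its median: at least four in five of the counted steps stay within that margin); what the margin covers is the correction's spread, not the error of a reaction energy. The rule by the count of molecules, worked on this step, gives -44.3 kcal/mol where the calculation has -44.5 kcal/mol: 0.2 kcal/mol apart, inside that rule's margin of 1.1 kcal/mol. By the class's median, -48.8 kcal/mol plus 3.8 kcal/mol, the estimate for this step is -45.0 kcal/mol: a gap of 0.5 kcal/mol to the computed -44.5 kcal/mol, inside the class's margin of 0.7 kcal/mol; of the two the rule by the count of molecules lands nearer.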